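How much does the barrier of `C[CH:4]=[N+:2]=[N-:3].COC(OC)/[CH:6]=[CH:7]/C>>COC(OC)[CH:6]1[C@H:4](C)[N:2]=[N:3][C@H:7]1C` depend on the level of theory at which it is computed?

Let us begin with the ring of atoms in which the bonds change. At the saddle point the reacting atoms form a ring of five: C4, N2, N3, C7 and C6. Now read the two molecules. In `C[CH:4]=[N+:2]=[N-:3]` the carbon C4 carries a methyl group and a hydrogen and is bonded to N2, and N2 is bonded to the terminal N3. In `COC(OC)/[CH:6]=[CH:7]/C` the double bond runs between C6 and C7; C6 bears the carbon with the two methoxy groups, and C7 bears a methyl group. As drawn, from left to right, this step is a 1,3-dipolar cycloaddition of a diazo compound to an alkene. Two bonds form, C4-C6 and N3-C7. C4-N2 drops to a single bond, and C6-C7 drops to a single bond.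

That much can be read from the drawing. A barrier, though, belongs to a level of theory. The saddle point and the minima on both sides were optimised at B3LYP-D3(BJ)/def2-SVP, and every other level here is a single point on those structures. What does each of the other levels do to the barrier, and by how much? How high does the barrier then stand at each? And what becomes of the reaction energy? Energies are given in electronic energy at B3LYP-D3(BJ)/def2-SVP in the gas phase and a barrier is counted from the separated molecules, unless something else is named.

Take the three other levels one at a time, and look at the shift alone for now. Set against B3LYP-D3(BJ)/def2-SVP, B3LYP/6-31G(d)//B3LYP-D3(BJ)/def2-SVP raises the barrier, counted from the separated molecules, by 8.1 kcal/mol; both barriers are in electronic energy in the gas phase. The next level carries the functional of the geometry's own level, with another basis set. Set against B3LYP-D3(BJ)/def2-SVP, B3LYP-D3(BJ)/def2-TZVP//B3LYP-D3(BJ)/def2-SVP raises the barrier, counted from the separated molecules, by 3.0 kcal/mol; both barriers are in electronic energy in the gas phase. The last of the three brings another functional and another basis set. Set against B3LYP-D3(BJ)/def2-SVP, ωB97X-D/6-311+G(d,p)//B3LYP-D3(BJ)/def2-SVP raises the barrier, counted from the separated molecules, by 3.6 kcal/mol; both barriers are in electronic energy in the gas phase.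

Now the barriers themselves, in the same order. The starting point is the level of the geometry, where the calculation has a barrier of 10.7 kcal/mol in electronic energy above the separated molecules at B3LYP-D3(BJ)/def2-SVP in the gas phase. The first of the single points gives a barrier of 18.8 kcal/mol in electronic energy above the separated molecules at B3LYP/6-31G(d)//B3LYP-D3(BJ)/def2-SVP in the gas phase. Next stands a barrier of 13.7 kcal/mol in electronic energy above the separated molecules at B3LYP-D3(BJ)/def2-TZVP//B3LYP-D3(BJ)/def2-SVP in the gas phase. The third single point brings a barrier of 14.3 kcal/mol in electronic energy above the separated molecules at ωB97X-D/6-311+G(d,p)//B3LYP-D3(BJ)/def2-SVP in the gas phase.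

Finally, the reaction energy: what separates the two sides at each level? The geometry's own level has a reaction energy that comes to -35.3 kcal/mol in electronic energy between the separate, relaxed molecules of the two sides at B3LYP-D3(BJ)/def2-SVP in the gas phase. For the first of the single points the calculation has a reaction energy that comes to -30.0 kcal/mol in electronic energy between the separate, relaxed molecules of the two sides at B3LYP/6-31G(d)//B3LYP-D3(BJ)/def2-SVP in the gas phase. The second brings a reaction energy that comes to -30.0 kcal/mol in electronic energy between the separate, relaxed molecules of the two sides at B3LYP-D3(BJ)/def2-TZVP//B3LYP-D3(BJ)/def2-SVP in the gas phase. The third closes the series with a reaction energy that comes to -40.4 kcal/mol in electronic energy between the separate, relaxed molecules of the two sides at ωB97X-D/6-311+G(d,p)//B3LYP-D3(BJ)/def2-SVP in the gas phase.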